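`COC[C:2](=O)[O:8]/[CH:5]=[CH:1]\[C:9](C)=[O:7]>>COC[C:2](=O)[O:7]/[C:9](C)=[CH:1]\[CH:5]=[O:8]`

`CC(=O)c1ccc([C:2](=O)[O:8]/[CH:5]=[CH:1]\[C:9](C)=[O:7])cc1>>CC(=O)c1ccc([C:2](=O)[O:7]/[C:9](C)=[CH:1]\[CH:5]=[O:8])cc1`

Read from left to right, both reactions drawn here are of one class: each is a 1,5-shift of an acyl group between the two oxygens of an enol ester of a 1,3-dicarbonyl compound.

In both reactions the same five-atom chain carries the change: O8 on C5, C5 doubly bonded to C1, C1 on C9, and C9 doubly bonded to O7. C5 and C1 each bear one hydrogen and C9 bears a methyl group, so O7 is a ketone oxygen and O8 an enol oxygen, acylated by C2. C2 is an ester carbonyl carbon, and it keeps its own doubly bonded oxygen on both sides of the arrow. The bond O7-C2 forms and O8-C2 breaks. Along the chain, C1-C5 drops to a single bond, C9-C1 rises to a double bond, O7-C9 drops to a single bond and C5-O8 rises to a double bond.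

The one group that is changed stands on C2, an atom that gains one bond and loses another. In the methoxymethyl member it is a methylene joined to C2 and carrying a methoxy group. In the 4-acetylphenyl member it is a benzene ring joined to C2 through one ring carbon. The ring of six carbons carries an acetyl group on the carbon opposite that point of attachment, and this acetyl group is no part of the reacting chain.

Each product is again an enol ester. C2 is now bonded to O7, C9 bears O7 and the methyl group and is doubly bonded to C1, and C5 with O8 is an aldehyde group. Each product keeps its member's group on C2.

The numbers compared are barriers at B3LYP-D3(BJ)/def2-SVP in the gas phase; both kinds of energy are asked on one set of geometries, optimised at B3LYP-D3(BJ)/def2-SVP, with the harmonic frequencies from there; at 1.0 kcal/mol or less a gap counts as too close to call; for either member a barrier is the height above the reactant at its lowest located minimum; 298.15 K and 1 atm, ideal gas, are the conditions of the free energies.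

In electronic energy one finds a barrier of 14.0 kcal/mol for the methoxymethyl member and of 18.9 kcal/mol for the 4-acetylphenyl member, a gap of 4.9 kcal/mol with the methoxymethyl member as the lower.

In free energy the barrier is 14.6 kcal/mol for the methoxymethyl member and 18.9 kcal/mol for the 4-acetylphenyl member: the two lie 4.3 kcal/mol apart, and the methoxymethyl member has the lower barrier.

From electronic energy to free energy the methoxymethyl member's barrier moves by +0.6 kcal/mol and the 4-acetylphenyl member's by 0.0 kcal/mol; the gap, the 4-acetylphenyl member's barrier less the methoxymethyl member's, goes from +4.9 kcal/mol to +4.3 kcal/mol: a move of 0.6 kcal/mol.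

Taking the counted pairs of the class together, 311 pairs of 235 reactions, the same change of the kind of energy moves a barrier by 0.6 kcal/mol in the median and a pair's gap by 0.4 kcal/mol, sizes without sign; eight of ten gaps move by 0.7 kcal/mol or less; counted over the 175 pairs whose gap is called in electronic energy: the same order in free energy in 148, the other order in none, too close to call in 27; the count holds this pair too.

Should a further pair of this class come up, take the gap in electronic energy as the estimate of the gap in free energy, usually to within 0.7 kcal/mol; the barriers themselves move somewhat further: 0.6 kcal/mol in the median against 0.4 kcal/mol, less than twice as far; these numbers are on the change of the kind of energy alone, not on how true the harmonic treatment is.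

Worked on this pair: a move of 0.6 kcal/mol, within the 0.7 kcal/mol that eight of ten keep; the pair's order holds: the methoxymethyl member has the lower barrier in electronic energy and in free energy.

How often such an estimate holds was counted on some computed cases of the class; for further cases it may hold less often.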